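Take the structures as drawn: `CC[CH:5]=[C:1]=O.CC(C(C)C)=[C:7]=[O:8]>>CC[C@@H:5]1[C:1](=O)[O:8]/[C:7]1=C(\C)C(C)C`. Two ketenes stand on the left. One has C5 bearing an ethyl group and one hydrogen, and C1 bonded only to C5 and to its oxygen. The other has C7 bonded to O8 and to a carbon that bears a methyl group and an isopropyl group. Reading across to the right, C5-C7 forms and C1-O8 forms, while C5-C1 drops to a single bond and C7-O8 drops to a single bond. The ethyl group stays on C5. The product as drawn holds a four-membered ring with one oxygen in it, a carbonyl group in that ring, and a double bond outside the ring. The step drawn here, read from left to right, is a [2+2] cycloaddition of two ketenes to a 4-alkylidene beta-lactone (the diketene type).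

What has to be known before anyone quotes a barrier for this step? Which kind of energy is meant? How far does the number move when the kind changes? And where does the step end?

The level is ωB97M-V/def2-TZVP//B3LYP-D3(BJ)/def2-SVP in the gas phase and the energies are given in electronic energy, unless something else is named; a barrier is counted from the separated molecules.

How high, then, is the saddle point on that plain reckoning? The calculation finds a barrier of 20.3 kcal/mol in electronic energy above the separated molecules at ωB97M-V/def2-TZVP//B3LYP-D3(BJ)/def2-SVP in the gas phase.

A sceptic asks next what that number leaves out. Begin with the zero-point motion of the vibrations. With that term included, the step stands at a barrier of 21.5 kcal/mol in electronic energy with zero-point energy above the separated molecules at ωB97M-V/def2-TZVP//B3LYP-D3(BJ)/def2-SVP in the gas phase.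

The enthalpy of activation is the heat content of the saddle point minus that of the starting molecules, with zero-point and thermal motion included. For this quantity the step has a barrier of 20.7 kcal/mol in enthalpy above the separated molecules at ωB97M-V/def2-TZVP//B3LYP-D3(BJ)/def2-SVP in the gas phase.

What remains is the free energy, with every vibration taken as harmonic and the standard state set by pressure. Here the calculation arrives at a barrier of 35.0 kcal/mol in free energy (harmonic, 1 atm) above the separated molecules at ωB97M-V/def2-TZVP//B3LYP-D3(BJ)/def2-SVP in the gas phase. How large is that move from the bare number, taken on the level of the geometries? Going from electronic energy to free energy (harmonic, 1 atm) at B3LYP-D3(BJ)/def2-SVP in the gas phase raises the barrier, counted from the separated molecules, by 14.7 kcal/mol.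

Can the low modes be trusted as harmonic oscillators? The alternative treatment gives the step a barrier of 35.4 kcal/mol in free energy (low modes after Grimme, 1 atm) above the separated molecules at ωB97M-V/def2-TZVP//B3LYP-D3(BJ)/def2-SVP in the gas phase.

One choice is still open: the standard state, set so far by pressure. What happens when it is set by concentration? The harmonic treatment then yields a barrier of 33.1 kcal/mol in free energy (harmonic, 1 M) above the separated molecules at ωB97M-V/def2-TZVP//B3LYP-D3(BJ)/def2-SVP in the gas phase. Its companion with the alternative treatment is a barrier of 33.5 kcal/mol in free energy (low modes after Grimme, 1 M) above the separated molecules at ωB97M-V/def2-TZVP//B3LYP-D3(BJ)/def2-SVP in the gas phase.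

Where does the step lead? On the level of the geometries, the step ends with a -29.0 kcal/mol reaction energy in electronic energy between the minima at the two ends of the path at B3LYP-D3(BJ)/def2-SVP in the gas phase. Beside it stands a -31.5 kcal/mol reaction energy in electronic energy between the minima at the two ends of the path at ωB97M-V/def2-TZVP//B3LYP-D3(BJ)/def2-SVP in the gas phase.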